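`C[C:6](=[S:9])[O:8][c:4]1ccc(-c2ccncc2)cc1`

C4-S9 has to form and C4-O8 has to break in `C[C:6](=[S:9])[O:8][c:4]1ccc(-c2ccncc2)cc1>>C[C:6]([S:9][c:4]1ccc(-c2ccncc2)cc1)=[O:8]`. As drawn, from left to right, this step is a 1,3 shift of an aryl group from oxygen to sulfur in O-aryl thiono compounds.

What sits on the reacting atoms? C4 is a carbon of a benzene ring, and the position para to it carries a pyridine ring. O8 links C4 to C6, and C6 also bears a methyl group and the doubly bonded S9. In the drawn product, S9 stands on C4, O8-C6 rises to a double bond and C6-S9 drops to a single bond. Four atoms take part in the drawn change: C4, O8, C6 and S9. The methyl group stays on C6, and the pyridine ring stays on the benzene ring.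

Does this reorganisation pass through an intermediate, or does a single saddle point connect the two structures? The path runs in one stage.

How long are the two bonds to C4 at that saddle point? The optimised structure has lengths of 2.28 Å for C4-S9 and 1.86 Å for C4-O8 at the transition state. Beside these stand a C4-O8 distance of 1.39 Å at the reactant end of the path and a C4-S9 distance of 1.78 Å at the product end of the path.

How far has each bond come in electronic terms? Bond orders are Wiberg bond orders in the IAO basis and charges are IAO charges, at B3LYP-D3(BJ)/def2-SVP. The saddle point has C4-S9 with a bond order of 0.55 at the transition state and C4-O8 with a bond order of 0.44. C4-S9 stands at 53% of its change in bond order, and C4-O8 stands at 54% of its change in bond order.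

What of the two bonds at C6, which link the same oxygen and sulfur atoms? The same structure holds O8-C6 with a bond order of 1.49 and C6-S9 with a bond order of 1.37.

Where does this place the saddle point between reactant and product? The transition state is central.

Which atoms give up electron density as the aryl group passes from oxygen to sulfur, and which take it up? For the incoming sulfur, the calculation places S9 with a charge of -0.14 e at the reactant end of the path and S9 with a charge of -0.03 e at the transition state. The departing oxygen has O8 with a charge of -0.28 e at the reactant end of the path and O8 with a charge of -0.34 e at the transition state. The ring carbon that travels between them has C4 with a charge of 0.20 e at the reactant end of the path and C4 with a charge of 0.16 e at the transition state.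

How high is the climb to this saddle point? Unless something else is named, an energy here is an electronic energy at ωB97M-V/def2-TZVP on geometries from B3LYP-D3(BJ)/def2-SVP in the gas phase and a barrier is counted from the reactant at its lowest located minimum. The calculation gives a barrier of 43.3 kcal/mol in electronic energy above the reactant at its lowest located minimum at ωB97M-V/def2-TZVP//B3LYP-D3(BJ)/def2-SVP in the gas phase.

And where does the step end? It closes with a reaction energy that comes to -12.0 kcal/mol in electronic energy between the reactant and the product, each at its lowest located minimum at ωB97M-V/def2-TZVP//B3LYP-D3(BJ)/def2-SVP in the gas phase.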